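Start with the two reactants as drawn, `[H]/[N:2]=[C:9]([NH:7]C)/[C:1](O)=[CH:6]\C` for the hydrogen member and `[H]/[N:2]=[C:9](/[C:1](O)=[CH:6]\C)[N:7](C)C` for the methyl member. In both, C9 is doubly bonded to N2 and singly bonded to N7 and C1, while C1 carries a hydroxyl group and a double bond to C6, and C6 carries a methyl group. The amino group travels from C9 to C6: N7-C6 forms and N7-C9 breaks in the same step. Along with this, C1-C6 drops to a single bond and C9-C1 rises to a double bond, giving the product `CNC(C)C(O)=C=N` in the hydrogen member and `CC(C(O)=C=N)N(C)C` in the methyl member. In each member, four of the five reacting atoms form a ring at the transition state, and one changing bond lies outside that ring.

One thing separates the two members. N7 bears a hydrogen and a methyl group in the hydrogen member, and two methyl groups in the methyl member. The varied group therefore sits on N7 itself, the atom common to the bond that forms and the bond that breaks. That leaves three open questions. How high is the barrier in each member? How far has each of the two bonds at N7 come at the saddle point? Where does each step end?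

What follows is electronic energy at ωB97M-V/def2-TZVP on geometries from B3LYP-D3(BJ)/def2-SVP in the gas phase wherever nothing else is named, with each barrier counted from the minimum at the reactant end of the path. For the migration of the amino group, from the hydrogen member to the methyl member the barrier in electronic energy above the minimum at the reactant end of the path at ωB97M-V/def2-TZVP//B3LYP-D3(BJ)/def2-SVP in the gas phase goes down by 5.5 kcal/mol, from 75.1 kcal/mol to 69.6 kcal/mol.

Now the two saddle points, one at a time. The bond orders are of Wiberg's kind, in the IAO basis, at B3LYP-D3(BJ)/def2-SVP. Both bonds at N7 carry the varied group, and their distances come next. In the optimised structure, N7-C6 at the transition state of the hydrogen member, 1.86 Å, is longer than N7-C9, 1.52 Å. As for progress in this structure, at the transition state of the hydrogen member, N7-C6 is further along than N7-C9. Turning to the methyl member, N7-C9 at the transition state of the methyl member, 1.53 Å, is shorter than N7-C6, 1.88 Å. In the same structure, N7-C6 is further along than N7-C9 at the transition state of the methyl member. Set side by side, the two members are about the same in the N7-C6 distance, the N7-C9 distance, the mean share of their change in bond order that the two forming and breaking bonds have made and the synchronicity, all at the transition state. Along the path, the transition state is central in both members.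

The last question concerns the far end of the path. In the calculation, the reaction energy in electronic energy between the minima at the two ends of the path at ωB97M-V/def2-TZVP//B3LYP-D3(BJ)/def2-SVP in the gas phase for the methyl member, 31.2 kcal/mol, is lower than that for the hydrogen member, 33.7 kcal/mol.

The barriers can also be read at the level of the geometries themselves. The hydrogen member has a 76.5 kcal/mol barrier in electronic energy above the minimum at the reactant end of the path at B3LYP-D3(BJ)/def2-SVP in the gas phase for the hydrogen member. The methyl member has a 70.8 kcal/mol barrier in electronic energy above the minimum at the reactant end of the path at B3LYP-D3(BJ)/def2-SVP in the gas phase for the methyl member.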